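`Br[C:1]#[N+:4][O-:6].CC/[CH:7]=[CH:2]/C`

At the transition state, five atoms make up the ring in which the bonds change: C1, N4 and O6 from one partner, C7 and C2 from the other. The reaction as drawn is `Br[C:1]#[N+:4][O-:6].CC/[CH:7]=[CH:2]/C>>CC[C@H:7]1[C:1](Br)=[N:4][O:6][C@@H:2]1C`. As drawn, from left to right, this step is a 1,3-dipolar cycloaddition of a nitrile oxide to an alkene.

Start with the left-hand partner, `Br[C:1]#[N+:4][O-:6]`. C1 carries the bromine and is joined by a triple bond to N4. N4 carries a formal positive charge and is joined to O6, which carries a formal negative charge. The other partner, `CC/[CH:7]=[CH:2]/C`, has a double bond between C7 and C2. C7 carries an ethyl group and C2 a methyl group.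

The product, `CC[C@H:7]1[C:1](Br)=[N:4][O:6][C@@H:2]1C`, is a five-membered ring that runs C1, N4, O6, C2, C7 and back to C1. Every atom of both partners is still there. The bromine stays on C1, the ethyl group on C7 and the methyl group on C2. N4 and O6 carry no formal charge in the product, and the drawing marks C7 and C2 as stereocentres.

Two bonds form, C1-C7 and O6-C2, and the new ring closes through them. C7, with its ethyl group, ends up next to C1. C2, with its methyl group, ends up next to O6. C7-C2 drops to a single bond. C1-N4 goes from the triple bond of the left-hand partner to the double bond of the ring.

Energies and bond lengths along the way come from the calculation. Here the level is B3LYP-D3(BJ)/def2-SVP in the gas phase, energies are told in electronic energy and a barrier is measured from the complex of the two partners, save where something else is named. The bond orders are of Wiberg's kind, in the IAO basis and the charges are IAO charges.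

Look at C1-C7 and O6-C2, the two bonds in the making. The point at 2% of the stretch of the path in which the bonds change has an electronic energy at B3LYP-D3(BJ)/def2-SVP in the gas phase of 7.0 kcal/mol above the complex of the two partners, with 2.58 Å for C1-C7 (bond order 0.06), 2.68 Å for O6-C2 (0.05).

How high is the barrier on the way to the ring through C1, N4, O6, C2 and C7? The calculation finds a barrier that comes to 10.6 kcal/mol in electronic energy above the complex of the two partners at B3LYP-D3(BJ)/def2-SVP in the gas phase, and beside it stands a barrier that comes to 14.0 kcal/mol in electronic energy above the complex of the two partners at ωB97M-V/def2-TZVP//B3LYP-D3(BJ)/def2-SVP in the gas phase.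

Where does the transition state lie? The transition state is reached at 26% of the stretch of the path in which the bonds change.

How far have the two forming bonds come there? The two forming bonds have made 22% of their change in bond order at the transition state, on average: by that measure (under 40% early, over 60% late) it is early; where it lies on the way, in per cent of the stretch, is another measure.

The path runs in one stage.

Now C1-C7 and O6-C2 once more. The point at 75% of the stretch of the path in which the bonds change has an electronic energy at B3LYP-D3(BJ)/def2-SVP in the gas phase of 16.6 kcal/mol below the complex of the two partners, with 1.68 Å for C1-C7 (bond order 0.87), 1.97 Å for O6-C2 (0.64). From the point at 75% of that stretch the energy has 30.9 kcal/mol yet to fall to the minimum at the product end of the path. The step comes out with a -47.5 kcal/mol reaction energy in electronic energy between the minima at the two ends of the path at B3LYP-D3(BJ)/def2-SVP in the gas phase. B3LYP-D3(BJ)/def2-SVP puts this step's reaction energy too high: on the same geometries ωB97M-V/def2-TZVP gives -56.4 kcal/mol.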